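`Cl[C:4]#[N+:9][O-:1].CC(C)(C)/[CH:7]=[CH:2]/[N+](=O)[O-]>>CC(C)(C)[C@H:7]1[O:1][N:9]=[C:4](Cl)[C@@H:2]1[N+](=O)[O-]`

`Cl[C:4]#[N+:9][O-:1].CC/[CH:7]=[CH:2]/[N+](=O)[O-]>>CC[C@H:7]1[O:1][N:9]=[C:4](Cl)[C@@H:2]1[N+](=O)[O-]`

Taken from left to right as drawn, the one reaction is a 1,3-dipolar cycloaddition of a nitrile oxide to an alkene and so is the other.

Same in the tert-butyl member and the ethyl member: two molecules on the left-hand side, one on the right-hand side. One left-hand molecule is the identical nitrile oxide in both, with chlorine on C4, a triple bond from C4 to N9, and O1 on N9; N9 carries a formal plus charge and O1 a formal minus charge. The other is an alkene with the double bond C2-C7 and a nitro group on C2. The right-hand molecule has a ring of five atoms, running C7, O1, N9, C4, C2 and back to C7. Two bonds are new there: C4-C2 forms and O1-C7 forms. No bond is gone outright. C4-N9, triple on the left, is double on the right, and C2-C7 drops to a single bond. The formal charges on N9 and O1 are gone. The one group changed is the one on C7: tert-butyl in the tert-butyl member, ethyl in the ethyl member. C7 is itself an atom whose bonds change, and the group is attached directly to it on both sides: on an alkene carbon on the left, on the ring carbon bonded to O1 on the right.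

The four numbers rest on the structures optimised in the gas phase; what is compared throughout is the electronic reaction energy at B3LYP-D3(BJ)/def2-SVP; reaction energies are ranked with their signs, the more negative being the lower, and not ranked at 1.0 kcal/mol or less apart; one definition serves both members: right-hand side less left-hand side, taken between the separate, relaxed molecules of the two sides. The tert-butyl member's reaction energy in the gas phase amounts to -51.9 kcal/mol, the ethyl member's to -50.3 kcal/mol; the tert-butyl member's reaction energy is the lower of the two, by 1.6 kcal/mol. In a conductor-like polarizable continuum model of toluene the reaction energy of the tert-butyl member is -51.1 kcal/mol and that of the ethyl member -49.7 kcal/mol; the difference comes to 1.4 kcal/mol, and the lower value belongs to the tert-butyl member. Subtracting the tert-butyl member's reaction energy from the ethyl member's gives the energy of a formal exchange: the ethyl member's reaction forwards, the tert-butyl member's backwards. The shifts from the gas phase to the conductor-like model of toluene are +0.8 kcal/mol (the tert-butyl member) and +0.6 kcal/mol (the ethyl member); the difference was +1.6 kcal/mol and becomes +1.4 kcal/mol: a change of 0.2 kcal/mol. In this class, where 865 pairs of 961 reactions are counted, the median shift of a reaction energy is 0.4 kcal/mol in size, the median change of a difference 0.3 kcal/mol; eight in ten differences change by 0.7 kcal/mol or less; 624 pairs can be ranked in the gas phase, and in the conductor-like model of toluene the ranking is unchanged in 589, reversed in none and lost, as too close, in 35; that count includes this pair. In the case of one more pair from this class, the difference in the gas phase is kept as the estimate in the conductor-like model of toluene, with 0.7 kcal/mol either way covering eight cases out of ten; in 589 of the 624 ranked pairs the lower member stays the same; the 0.3 kcal/mol of a difference compares with 0.4 kcal/mol for a reaction energy on its own: larger, though not double; what is measured is the change of medium, not the error of the continuum model. In this pair the difference changes by 0.2 kcal/mol, within the rule's 0.7 kcal/mol; and the tert-butyl member keeps the lower reaction energy from the gas phase to the conductor-like model of toluene.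

How often such an estimate holds was counted on some computed cases of the class; for further cases it may hold less often.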